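`C[Si](C)(C)[N:5]=[N+:1]=[N-:7].CS[C:3]#[CH:9]`

On the azide a trimethylsilyl group sits on N5, and on the alkyne a methylthio group sits on C3, with a hydrogen on the neighbouring C9: `C[Si](C)(C)[N:5]=[N+:1]=[N-:7].CS[C:3]#[CH:9]>>CS[c:3]1[n:5]([Si](C)(C)C)[n:1][n:7][cH:9]1`. The step drawn here, read from left to right, is a 1,3-dipolar cycloaddition of an azide to an alkyne. Start with the azide, `C[Si](C)(C)[N:5]=[N+:1]=[N-:7]`. Its three nitrogens form an unbranched chain, N5, N1, N7, drawn with two double bonds in a row. N1 in the middle carries the formal positive charge, and N7 at the open end carries the formal negative charge. N5 is the one nitrogen with a substituent, a silicon atom bearing three methyl groups. The partner, `[CH:9]#[C:3]SC`, is built around a triple bond between two carbons. C3 at one end bears a sulfur atom, and that sulfur bears a methyl group. C9 at the other end bears a hydrogen. The reacting ends are N5 and N7 on the azide, C3 and C9 on the alkyne. Two bonds form: N5-C3 and N7-C9. The silicon-bearing nitrogen joins the sulfur-bearing carbon, and the open nitrogen end joins the carbon with the hydrogen. Three bonds already present stay in place and change their order: N5-N1, N1-N7 and C3-C9. New in the product, `CS[c:3]1[cH:9][n:7][n:1][n:5]1[Si](C)(C)C`, is a five-membered ring of three nitrogens and two carbons, drawn with no formal charges. N5 there bears the silyl group, C3 the methylthio group and C9 its hydrogen, so the two substituents stand on neighbouring ring atoms. Both barriers are electronic energies in the gas phase, counted from the separated molecules, on geometries from B3LYP-D3(BJ)/def2-SVP. -7.7 kcal/mol: by so much this step's barrier moves from B3LYP/def2-SVP, 21.7 kcal/mol, to B3LYP-D3(BJ)/def2-SVP, 14.0 kcal/mol. The 125 steps of its class computed alike show -6.6 kcal/mol in the median for that change, eight of ten between -8.0 kcal/mol and -5.2 kcal/mol: this step lies inside that span. What to allow for on a next step of this class computed alike: 1.4 kcal/mol around the barrier at B3LYP/def2-SVP with the class's median added, as in eight of ten or more of these steps. Tried on this step: 15.1 kcal/mol expected, 14.0 kcal/mol found at B3LYP-D3(BJ)/def2-SVP: off by 1.1 kcal/mol, inside the allowance.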